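On the left of `Cl[C:3]1=[CH:7][CH2:11][CH2:5][CH:6]=[CH:12]1.N#C/[CH:2]=[CH:8]/C#N>>Cl[c:3]1[cH:7][cH:11][cH:5][cH:6][cH:12]1.N#C[CH2:2][CH2:8]C#N`, a chlorine sits on C3 of a six-membered ring, and each of the carbons C2 and C8 of the open-chain molecule carries one cyano group and one hydrogen. Those two carbons share a double bond. In the ring, C11 and C5 are neighbours, and each is a methylene carbon with two hydrogens: H11 is one of the pair on C11, and H5 is one of the pair on C5. Double bonds join C3 to C7 and C6 to C12, and a single bond joins C3 to C12. C7 stands next to C11 and C6 stands next to C5, so each methylene carbon has a double-bond carbon beside it. C3 lies two bonds from C11, by way of C7, and three bonds from C5, by way of C12 and C6, so the chlorine makes the two methylene carbons different from each other.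

The right side of the arrow says what has to happen. On the ring, H11-C11 and C5-H5 break; on the open-chain molecule, H11-C2 and H5-C8 form. C2-C8 drops to a single bond, which leaves C2 and C8 each with two hydrogens and one cyano group, and that molecule is `N#CCCC#N`. The ring keeps its six carbons and its chlorine, holds one hydrogen on each of C11 and C5, and comes out as `Clc1ccccc1`. The chlorine and both cyano groups stay where they are drawn. So two hydrogens pass from neighbouring ring carbons to the two carbons of one double bond, and the question for a chemist planning this is how high the barrier stands.

Energies are electronic, at B3LYP-D3(BJ)/def2-SVP; the barrier is counted from the complex of the two partners; each number in a solvent rests on single points at the gas-phase geometries and is set against the gas phase; 0.5 kcal/mol or less counts as about the same. The calculation finds a barrier of 28.4 kcal/mol in the gas phase for the passage of H11 and H5. Acetonitrile lowers the barrier by 3.3 kcal/mol in the conductor-like model and lowers it by 3.8 kcal/mol in SMD. Toluene lowers the barrier by 1.8 kcal/mol in the conductor-like model and lowers it by 1.8 kcal/mol in SMD. Of the two solvents in the conductor-like model, acetonitrile gives the lower barrier, by 1.5 kcal/mol. Charges are IAO charges. The named atoms are the ring carbons C3, C5, C6, C7, C11 and C12, the double-bond carbons C2 and C8, and the hydrogens H11 and H5; at them H11-C2 and H5-C8 form, H11-C11 and C5-H5 break, C2-C8 drops to a single bond, C11-C5, C11-C7, C5-C6 and C12-C3 gain double-bond character, and C6-C12 and C3-C7, drawn double, end up as bonds of the product ring. At the transition state the named atoms bear about as much charge, signs aside, as at the reactant end of the path. In every 100 steps computed alike whose named atoms bear about as much charge, signs aside, at the transition state, acetonitrile in the conductor-like model lowers the barrier in 46, raises it in 18 and leaves it about the same in 36: this step belongs to the 46 with the lower barrier; in SMD acetonitrile lowers this step's barrier. This step's gas-phase barrier is better taken from ωB97M-V/def2-TZVP, which on the same geometries gives 36.8 kcal/mol.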